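Student: When `C=C(C)C=[N+]=[N-]` and `C=NC` close to a ring, what happens to the bonds along the way, and how high is the climb?

Let us begin with what the drawings show. In `C=C(C)[CH:6]=[N+:8]=[N-:1]` the carbon C6 carries one hydrogen and an isopropenyl group, and it is bonded to N8, which bears the formal positive charge. N8 is bonded in turn to the terminal N1, which bears the formal negative charge. In `C[N:5]=[CH2:7]` the carbon C7 is a methylene end, doubly bonded to N5, and N5 carries a methyl group. The product is `C=C(C)[CH:6]1[N:8]=[N:1][N:5](C)[CH2:7]1`, a ring of five atoms as drawn, made of C6, N8, N1, N5 and C7. The isopropenyl group is still on C6 and the methyl group is still on N5.

Now compare the two sides. N5-N1 forms and C6-C7 forms; these are the two new bonds that join the partners. C7-N5 drops to a single bond. C6-N8 drops to a single bond as well. The formal charges on N8 and N1 are gone in the product. At the transition state the reacting atoms form a ring of five atoms.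

That leaves several things open. Where on the path does the transition state lie? Do the bonds change in one sweep or in separate episodes? How far apart are the atoms of the two new bonds on the way up, and where do they stand at the end? How high is the barrier?

Two conventions are needed for the answers. On the bonds, by bond order is meant the Wiberg bond order in the IAO basis. On the energies, unless something else is named, an energy here is an electronic energy at B3LYP-D3(BJ)/def2-SVP in the gas phase, and a barrier is counted from the complex of the two partners.

We walk from the reactant end. On the way up, look at the two gaps between the partners, one between the nitrogens and one between the carbons: at 24% of the stretch of the path in which the bonds change the electronic energy at B3LYP-D3(BJ)/def2-SVP in the gas phase is 18.3 kcal/mol above the complex of the two partners, with N5-N1 at 2.32 Å (bond order 0.15), C6-C7 at 2.30 Å (0.21).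

Next comes the top of the path. According to the calculation, the transition state comes at 42% of the stretch of the path in which the bonds change. Judged by how far the bond changes have come, the transition state is early. The climb to that point is a barrier in electronic energy above the complex of the two partners at B3LYP-D3(BJ)/def2-SVP in the gas phase that comes to 22.2 kcal/mol. An energy recomputed on the same geometry yields a barrier in electronic energy above the complex of the two partners at ωB97M-V/def2-TZVP//B3LYP-D3(BJ)/def2-SVP in the gas phase that comes to 22.2 kcal/mol.

As for the course of the bond changes, along the path the bonds change in one stage. For each new bond one can also ask where its own midpoint lies. For the nitrogen pair, N5-N1 is half changed at 60% of the stretch of the path in which the bonds change. For the carbon pair, C6-C7 is half changed at 44% of that stretch.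

What remains is the product end. Look once again at the same two contacts, now as ring bonds, and at the energy relative to the start: at 99% of the stretch of the path in which the bonds change the electronic energy at B3LYP-D3(BJ)/def2-SVP in the gas phase is 10.4 kcal/mol below the complex of the two partners, with N5-N1 at 1.45 Å (bond order 1.04), C6-C7 at 1.55 Å (0.97).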